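Which bonds have to be made and broken in `CO[C:8]#[CH:5].c1ccc2c(c1)O[BH:7]O2>>CO[C:8](=[CH2:5])[B:7]1Oc2ccccc2O1`, and how high is the barrier?

Two bonds have to form, C8-B7 and C5-H7, and one has to break, B7-H7. The step drawn here, read from left to right, is a hydroboration of an alkyne by a free monomeric borane, boron and hydrogen adding to one side over four centres. Take the alkyne `[CH:5]#[C:8]OC` from its two ends. C5 is the terminal carbon and carries one hydrogen. C8 carries a methoxy group, bonded through the oxygen atom, and has no hydrogen of its own. In the borane `[BH:7]1Oc2ccccc2O1`, B7 stands in a five-membered ring: its two oxygen atoms each link it to one of two neighbouring carbons of a benzene ring. B7 bears three atoms as drawn: these two ring oxygen atoms and H7. The product has a double bond between C8 and C5 where the alkyne has its triple bond, and this C8-C5 double bond ends in a methylene group. C8 now bears the methoxy oxygen and B7, and C5 bears two hydrogens, the former H7 among them.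

In this class two molecules meet at the saddle point; level, geometries and harmonic frequencies: B3LYP-D3(BJ)/def2-SVP; ideal gases, 298.15 K, 1 atm each; barriers count from the separated molecules. From electronic to Gibbs free energy a barrier adds three changes: zero-point energy, thermal enthalpy, and entropy times minus the temperature. In electronic energy the barrier is 25.0 kcal/mol, in free energy 37.2 kcal/mol: this step's correction comes to +12.2 kcal/mol. +12.3 kcal/mol is the entropy term by itself: where two molecules moved and turned freely, one unit does so at the saddle point, and the rest has become vibration. In the 76 steps counted for this class the median correction is +13.5 kcal/mol, four in five from +10.9 kcal/mol to +14.5 kcal/mol; this step's correction lies inside that range. With 13.5 kcal/mol added, the electronic barrier met the barrier in free energy within 2.6 kcal/mol in at least four of five counted steps; the same serves for a further step of the class. Here: 25.0 kcal/mol plus 13.5 kcal/mol makes 38.5 kcal/mol, against 37.2 kcal/mol computed: 1.3 kcal/mol apart, inside the margin.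

How often such an estimate holds was counted on some computed cases of the class; for further cases it may hold less often.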